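On seeing the two structures, the forecaster thought of a dipole adding across a double bond in a single event. The reaction as drawn is `CC(=O)[CH:9]=[N+:1]=[N-:8].CC[C:4](C)=[CH2:5]>>CC[C@@:4]1(C)[N:8]=[N:1][C@@H:9](C(C)=O)[CH2:5]1`, and partner A is `CC(=O)[CH:9]=[N+:1]=[N-:8]`, which bears N1, N8 and C9, and partner B is `[CH2:5]=[C:4](C)CC`, which bears C4 and C5. The drawn structures show what must happen: C9-C5 forms, N8-C4 forms, and the product holds a ring of five atoms with a nitrogen-nitrogen double bond in it.

The forecaster reasoned, mistakenly, that the ketone next to C9 makes that carbon the electrophilic end of the dipole; in a diazo compound the carbon is the nucleophilic end and the terminal nitrogen the electrophilic one. It reasoned that the unsubstituted end of the alkene, C5, would be the nucleophilic site, so that the contact of C5 with C9 should be the closer one at the saddle point. From its mistaken view of the dipole, the forecaster expected N8 to be the less electrophilic end. It thought that the methyl and ethyl groups on C4 would keep the nitrogen at a distance, so that this contact should be the longer one. For the barrier, the forecaster reasoned that a step between two molecules pays in entropy and that both partners would have to be distorted. It also expected an unactivated alkene to react sluggishly with a stabilised diazo compound. The forecaster pictured one bond advanced and the other only starting, and it judged that the transition state should therefore be central.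

What has to be known to test this? To begin with, where the atoms stand at the saddle point, whose reacting atoms make a ring of five atoms, with the ketone's carbonyl group s-trans to the C9-N1 double bond beside it. The optimised structure has C9-C5 at 2.23 Å at the transition state. On that carbon-carbon contact, the forecast of 2.20 Å for C9-C5 came out 0.03 Å too short, which counts as a hit. The second distance to ask about is the one at the quaternary carbon, and the same structure has N8-C4 at 2.22 Å. The forecast of 2.65 Å for N8-C4 came out 0.43 Å too long.

Is this stationary point a true saddle, and which motion carries it over? The frequencies show a single imaginary frequency of 469i cm-1, and of the stretching of the two forming bonds in the imaginary mode, C9-C5 makes up 61%.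

How high does it lie? A convention is needed here: energies are given in free energy (low modes after Grimme, 1 atm) at ωB97M-V/def2-TZVP//B3LYP-D3(BJ)/def2-SVP in the gas phase, unless something else is named, and a barrier is counted from the separated molecules. What does it cost to bend each partner? In the calculation, the electronic distortion energy of partner B at B3LYP-D3(BJ)/def2-SVP in the gas phase, 8.7 kcal/mol, is smaller than that of partner A, 24.1 kcal/mol. Set against these costs is an electronic interaction energy of -16.7 kcal/mol between the two distorted partners at the transition state at B3LYP-D3(BJ)/def2-SVP in the gas phase. The climb itself is a barrier in free energy (low modes after Grimme, 1 atm) above the separated molecules at ωB97M-V/def2-TZVP//B3LYP-D3(BJ)/def2-SVP in the gas phase that comes to 34.5 kcal/mol. For this height, the blind forecast of 23.5 kcal/mol for the barrier in free energy (low modes after Grimme, 1 atm) above the separated molecules at ωB97M-V/def2-TZVP//B3LYP-D3(BJ)/def2-SVP in the gas phase came out 11.0 kcal/mol too low. On the other side of the saddle, the calculation gives a reaction energy in free energy (low modes after Grimme, 1 atm) between the separate, relaxed molecules of the two sides at ωB97M-V/def2-TZVP//B3LYP-D3(BJ)/def2-SVP in the gas phase that comes to -16.0 kcal/mol.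

How far has the bonding come at the top? Distances alone leave that open, and a measure of bonding is wanted: the charges are IAO charges and the bond orders are of Wiberg's kind, in the IAO basis, at B3LYP-D3(BJ)/def2-SVP. By that measure C9-C5 stands at 36% of its change in bond order at the transition state, and N8-C4 stands at 33% of its change in bond order. Over both contacts, the two forming bonds have made 35% of their change in bond order on average. Regarding the place of the saddle point along the path, the blind forecast that the transition state would be central does not hold: this is an early transition state.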